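`C[N-:1][N+:2]#[C:3]C(F)(F)F.Fc1ccccc1C[C:9]#[CH:6]`

The bonds that have to be made are C3-C9 and N1-C6, and the reaction as drawn is `C[N-:1][N+:2]#[C:3]C(F)(F)F.Fc1ccccc1C[C:9]#[CH:6]>>C[n:1]1[n:2][c:3](C(F)(F)F)[c:9](Cc2ccccc2F)[cH:6]1`. Two partners stand on the left. In `C[N-:1][N+:2]#[C:3]C(F)(F)F` the chain runs from a methyl group to N1, which bears the formal negative charge, then to N2, which bears the formal positive charge, and on to C3, which carries the trifluoromethyl group. N2 and C3 are drawn with a triple bond between them. In `Fc1ccccc1C[C:9]#[CH:6]` a triple bond joins C9 and C6: C9 carries a methylene group linked to a benzene ring with fluorine on the neighbouring ring carbon, and C6 carries a hydrogen. The two new bonds link C3 to C9 and N1 to C6, so a ring of five atoms closes, made up of N1, N2, C3, C9 and C6. In the product `C[n:1]1[n:2][c:3](C(F)(F)F)[c:9](Cc2ccccc2F)[cH:6]1` the methyl group remains on N1, the trifluoromethyl group on C3, the fluorinated benzyl unit on C9 and the hydrogen on C6. C3-N2 and C9-C6, triple in the drawing on the left, stand as ring bonds on the right.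

The step drawn here, read from left to right, is a 1,3-dipolar cycloaddition of a nitrile imine to an alkyne.

Here the level is B3LYP-D3(BJ)/def2-SVP in the gas phase, energies are told in electronic energy and a barrier is measured from the complex of the two partners, save where something else is named. Likewise, the bond orders are of Wiberg's kind, in the IAO basis. The pairs to watch are C3 with C9 and N1 with C6: at 1% of the stretch of the path in which the bonds change, the electronic energy at B3LYP-D3(BJ)/def2-SVP in the gas phase is 10.2 kcal/mol above the complex of the two partners, with C3-C9 at 2.63 Å (bond order 0.07), N1-C6 at 2.62 Å (0.07).

Where does the transition state lie? The transition state is reached at 21% of the stretch of the path in which the bonds change. The calculation gives a barrier of 13.2 kcal/mol above the complex of the two partners, in electronic energy at B3LYP-D3(BJ)/def2-SVP in the gas phase for the climb to it. Beside it stands a barrier of 14.9 kcal/mol above the complex of the two partners, in electronic energy at ωB97M-V/def2-TZVP//B3LYP-D3(BJ)/def2-SVP in the gas phase.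

How far have the two forming bonds come at that saddle point? The two forming bonds have made 16% of their change in bond order at the transition state, on average: by that measure (under 40% early, over 60% late) it is early; where it lies on the way, in per cent of the stretch, is another measure. And which of C3-C9 and N1-C6 stands further along there? At the transition state, C3-C9 and N1-C6 are about equally far along.

Do the two bonds change together or one after the other? Along the path C3-C9 and N1-C6 change together. The path has a single stage. Where does each of them reach the midpoint of its change? C3-C9 reaches half of its change at 48% of the stretch of the path in which the bonds change, and N1-C6 reaches half of its change at 49% of that stretch.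

Turning again to C3-C9 and N1-C6, at 76% of the stretch of the path in which the bonds change, the electronic energy at B3LYP-D3(BJ)/def2-SVP in the gas phase is 57.8 kcal/mol below the complex of the two partners, with C3-C9 at 1.66 Å (bond order 1.03), N1-C6 at 1.63 Å (1.00). From the point at 76% of that stretch the energy has 51.6 kcal/mol yet to fall to the minimum at the product end of the path. For the whole step the computed result is a reaction energy that comes to -109.4 kcal/mol between the minima at the two ends of the path, in electronic energy at B3LYP-D3(BJ)/def2-SVP in the gas phase.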